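The forecaster thought at once of a dipole closing onto a triple bond in a single transition state. The drawn reaction is `COC(=O)[C:1](C)=[N+:9]=[N-:6].FC(F)(F)[C:7]#[CH:2]>>COC(=O)[C@:1]1(C)[N:9]=[N:6][C:7](C(F)(F)F)=[CH:2]1`. As for the names, partner A is `COC(=O)[C:1](C)=[N+:9]=[N-:6]`, which bears C1, N6 and N9, and partner B is `[CH:2]#[C:7]C(F)(F)F`, which bears C2 and C7. C1 carries a methyl group and a methyl ester, and N6 is the terminal nitrogen of the diazo chain. C7 carries the trifluoromethyl group, and C2 carries only a hydrogen. Going by the drawn structures, C1-C2 forms and N6-C7 forms, so a five-membered ring closes in the product, `COC(=O)[C@@:1]1(C)[CH:2]=[C:7](C(F)(F)F)[N:6]=[N:9]1`, with C1 as a carbon bearing four different substituents.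

The forecaster reasoned that the ester group would pull electron density away from C1 and blunt its nucleophilicity. It reasoned that the trifluoromethyl group would leave the alkyne short of electrons, so that the main interaction should run from the filled orbital of the diazo compound to the empty orbital of the alkyne. The diazo carbon was still expected to be the more nucleophilic end of the dipole. The forecaster therefore expected C1-C2 to be the shorter of the two new contacts at the transition state, and it thought that the ester would keep the difference between them moderate. On the barrier, the forecaster argued that the two substituents on C1 and its weakened nucleophilicity should put the climb somewhat above that of a simple diazoalkane with an activated alkyne. The forecaster assumed a strongly exothermic reaction, and it concluded that both new bonds should still be long at the saddle point and that the transition state would be early.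

Now to the calculation, geometry first. In the calculation the path runs in one stage, and the reacting atoms form a ring of five atoms at the saddle point, with the ester carbonyl group s-trans to the reacting C1-N9 double bond. The optimised saddle point has a C1-C2 distance of 2.21 Å at the transition state. The forecast of 2.25 Å for C1-C2 came out 0.04 Å too long, which counts as a hit. At the end of the path this contact has become a bond, with a C1-C2 distance of 1.50 Å at the product end of the path. The contact at the nitrogen end comes out as an N6-C7 distance of 2.29 Å at the transition state. For that second contact, the forecast of 2.40 Å for N6-C7 came out 0.11 Å too long, which counts as a hit. In the ring as made, the calculation finds an N6-C7 distance of 1.43 Å at the product end of the path.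

How far have the bonds come at that point? A word on the bookkeeping: the charges are IAO charges and the bond orders are of Wiberg's kind, in the IAO basis, at B3LYP-D3(BJ)/def2-SVP. By that measure C1-C2 has made 31% of its change in bond order at the transition state, and N6-C7 has made 23% of its change in bond order. Averaged, the two forming bonds have made 27% of their change in bond order on average. The bonds already present in the two partners have moved too: the computed structure shows a C2-C7 bond order of 2.54 and an N9-N6 bond order of 2.32. Some charge has passed between the molecules as well, since partner A has given up 0.14 e of charge at the transition state. On the position of the saddle point along the path: the blind forecast that the transition state would be early holds: the saddle point is early.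

That leaves the energies, and a convention for them: barriers are counted from the complex of the two partners; unless something else is named they are given in electronic energy, in the gas phase, at ωB97M-V/def2-TZVP//B3LYP-D3(BJ)/def2-SVP. What does it cost to bend each molecule into its shape at the saddle point? Split into its parts, the 17.3 kcal/mol of electronic energy to distort partner A, the 9.4 kcal/mol of electronic energy to distort partner B and the electronic interaction energy of -17.1 kcal/mol between them add up to the barrier of 9.6 kcal/mol in electronic energy above the separated molecules at B3LYP-D3(BJ)/def2-SVP in the gas phase. The continuum models of solvent can be asked as well: going from the gas phase to the SMD (solvation model based on density) continuum model of toluene at B3LYP-D3(BJ)/def2-SVP, in electronic energy, moves the barrier, counted from the separated molecules, by 0.5 kcal/mol, which counts as about the same, and going from the gas phase to the SMD (solvation model based on density) continuum model of acetonitrile at B3LYP-D3(BJ)/def2-SVP, in electronic energy, moves the barrier, counted from the separated molecules, by 0.8 kcal/mol, which counts as about the same. The ring closure as a whole has a reaction energy in electronic energy between the minima at the two ends of the path at ωB97M-V/def2-TZVP//B3LYP-D3(BJ)/def2-SVP in the gas phase that comes to -47.7 kcal/mol. The functionals spread somewhat on the height of the climb, with a barrier of 15.1 kcal/mol in electronic energy above the complex of the two partners at PBE0-D3(BJ)/def2-TZVP//B3LYP-D3(BJ)/def2-SVP in the gas phase at one end. At the other end stands a barrier of 19.5 kcal/mol in electronic energy above the complex of the two partners at ωB97X-D/def2-TZVP//B3LYP-D3(BJ)/def2-SVP in the gas phase. Between them lies a barrier of 18.0 kcal/mol in electronic energy above the complex of the two partners at ωB97M-V/def2-TZVP//B3LYP-D3(BJ)/def2-SVP in the gas phase. Set against that number, the blind forecast of 19.0 kcal/mol for the barrier in electronic energy above the complex of the two partners at ωB97M-V/def2-TZVP//B3LYP-D3(BJ)/def2-SVP in the gas phase came out 1.0 kcal/mol too high, which counts as a hit.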